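`C/[CH:2]=[CH:9]\[O:6][B:7](C)C.C[CH:3]=[O:5]`

C2-C3 and B7-O5 have to be made and O6-B7 has to be broken in this step: `C/[CH:2]=[CH:9]\[O:6][B:7](C)C.C[CH:3]=[O:5]>>C[C@@H:2]([CH:9]=[O:6])[C@@H:3](C)[O:5][B:7](C)C`. The step drawn here, read from left to right, is an aldol addition of a boron enolate to an aldehyde over a ring of six in which boron passes from the enolate's oxygen to the aldehyde's.

The left side holds two molecules. The enolate `C/[CH:2]=[CH:9]\[O:6][B:7](C)C` has a three-carbon chain: a methyl group on C2, a carbon-carbon double bond between C2 and C9, and O6 on C9. O6 is bonded to boron B7, which carries two methyl groups. As drawn, the methyl group on C2 and O6 stand on the same side of that double bond. The aldehyde `C[CH:3]=[O:5]` is acetaldehyde: C3 bears a methyl group and a hydrogen and is double-bonded to O5.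

The right side holds one molecule, `C[B:7](C)[O:5][C@H:3](C)[C@@H:2](C)[CH:9]=[O:6]`. It is an aldehyde again, with its carbonyl group now at C9 and O6: C9-O6 rises to a double bond, and C2-C9 drops to a single bond. O5-C3 drops to a single bond, and O5 carries the dimethylboron group through the new bond B7-O5. The new bond C2-C3 joins the two carbon skeletons. C2 bears a methyl group, a hydrogen, C9 and C3; C3 bears a methyl group, a hydrogen, O5 and C2. Both are stereocentres, and the drawing fixes the configuration of each.

Each reaction energy is taken between the separate, relaxed molecules of the two sides; the energies are electronic, in the gas phase; one set of geometries, optimised at B3LYP-D3(BJ)/def2-SVP, serves both levels. This step's reaction energy is -17.0 kcal/mol at B3LYP/def2-SVP and -23.6 kcal/mol at B3LYP-D3(BJ)/def2-SVP: a shift of -6.6 kcal/mol. Within the class, over 54 counted steps, the median shift is -5.6 kcal/mol and eight of ten fall between -7.0 kcal/mol and -2.9 kcal/mol; among those counted, this step lies inside that span. On a further step of the class, the reaction energy at B3LYP-D3(BJ)/def2-SVP is estimated as the one at B3LYP/def2-SVP less 5.6 kcal/mol, usually to within 2.7 kcal/mol, as far as that span reaches from the median; that margin is on the change of level alone. For this step the rule yields -17.0 kcal/mol less 5.6 kcal/mol, that is -22.6 kcal/mol; at B3LYP-D3(BJ)/def2-SVP the calculation gives -23.6 kcal/mol, a gap of 1.0 kcal/mol, inside the margin.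

How often such an estimate holds was counted on some computed cases of the class; for further cases it may hold less often.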